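What barrier does this ring's loss of carbon dioxide have in two kinds of calculation, and what should I allow for on a next step of its class?

Let us read the drawing first: `CN(C)C(=O)[C:6]1=[C:2](C(F)(F)F)[CH2:8][O:4][C:1](=O)[CH2:9]1>>CN(C)C(=O)[C:6]([C:2](C(F)(F)F)=[CH2:8])=[CH2:9].O=[C:1]=[O:4]`. The step drawn here, read from left to right, is a retro-hetero-Diels-Alder loss of carbon dioxide from a 3,6-dihydro-2-pyranone to a diene.

The reactant `CN(C)C(=O)[C:6]1=[C:2](C(F)(F)F)[CH2:8][O:4][C:1](=O)[CH2:9]1` is a six-membered ring of five carbons and one oxygen. C6 carries the dimethylamide group, attached through that group's carbonyl carbon, and C2 carries the trifluoromethyl group. These two substituted carbons are joined by the ring's carbon-carbon double bond, C6-C2. C8 and C9 are methylene carbons, each with two hydrogens. C8 stands between C2 and the ring oxygen O4, and C9 stands between C6 and C1. C1 is the carbonyl carbon of the ester group: it bears an oxygen outside the ring and is bonded to O4 and C9. No hydrogen sits on C1, C2 or C6.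

Two bonds of the ring break: C9-C1 and C8-O4. No new bond forms between separate atoms; the other four changes are changes of order. C9-C6 rises to a double bond, and C2-C8 rises to a double bond. C6-C2 drops to a single bond. O4-C1 rises to a double bond.

What is new in the products is an open diene `[CH2:9]=[C:6]([C:2](=[CH2:8])C(F)(F)F)C(=O)N(C)C`, with methylene ends at C8 and C9 and the two substituents still on C6 and C2, beside carbon dioxide `O=[C:1]=[O:4]`, whose C1 now bears two double bonds to oxygen.

Electronic energies in the gas phase, barriers from the reactant at its lowest located minimum; both levels on geometries from B3LYP-D3(BJ)/def2-SVP. 43.1 kcal/mol at B3LYP-D3(BJ)/def2-SVP, 40.8 kcal/mol at B3LYP-D3(BJ)/def2-TZVP: this step's barrier moves by -2.3 kcal/mol between the two. In its class, 476 steps computed alike, the same change comes to -2.9 kcal/mol in the median and to between -3.5 kcal/mol and -2.3 kcal/mol in eight of ten: this step lies at the upper edge of that span. What to allow for on a next step of this class computed alike: 0.6 kcal/mol around the barrier at B3LYP-D3(BJ)/def2-SVP with the class's median added, as in eight of ten or more of these steps. For this step the sum is 40.2 kcal/mol and the barrier at B3LYP-D3(BJ)/def2-TZVP 40.8 kcal/mol: 0.6 kcal/mol apart, within the allowance.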